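Notes to self on what "the barrier" means for this cycloaddition. Start with the drawing. The diene `Br[C:3]([CH:2]=[CH2:9])=[CH2:7]` carries a bromine on C3; C2 bears only hydrogen, and C9 and C7 are the two methylene ends. The alkene `N#CCOC(=O)[CH:8]=[CH2:4]` has its ester group on C8, with a cyanomethyl group on the ester oxygen, while C4 is a plain methylene end. The product is `N#CCOC(=O)[C@H:8]1[CH2:9][CH:2]=[C:3](Br)[CH2:7][CH2:4]1`, a six-membered ring with bromine on C3 and the ester group on C8.

Reading the change off the drawings: C9-C8 forms and C7-C4 forms. C2-C3 rises to a double bond. C9-C2 drops to a single bond, C3-C7 drops to a single bond, and C8-C4 drops to a single bond. At the transition state the reacting atoms form a ring of six atoms, endo, with the diene s-cis.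

How high is this saddle point, and how many correct answers does that question have? What does each kind of energy do to the number, and what does the choice of zero do?

Convention for these notes: unless something else is named, an energy here is an electronic energy at ωB97M-V/def2-TZVP on geometries from B3LYP-D3(BJ)/def2-SVP in the gas phase, and a barrier is counted from the separated molecules. On that footing the calculation gives a barrier in electronic energy above the separated molecules at ωB97M-V/def2-TZVP//B3LYP-D3(BJ)/def2-SVP in the gas phase that comes to 14.2 kcal/mol.

Now walk through the kinds of energy. With the vibrational ground state included, the same saddle point shows a barrier in electronic energy with zero-point energy above the separated molecules at ωB97M-V/def2-TZVP//B3LYP-D3(BJ)/def2-SVP in the gas phase that comes to 16.1 kcal/mol. The enthalpy of activation is the gap in enthalpy between the transition state and the chosen starting point, thermal terms included on both sides. Here it is a barrier in enthalpy above the separated molecules at ωB97M-V/def2-TZVP//B3LYP-D3(BJ)/def2-SVP in the gas phase that comes to 15.3 kcal/mol. The free energy comes next, as a barrier in free energy (harmonic, 1 atm) above the separated molecules at ωB97M-V/def2-TZVP//B3LYP-D3(BJ)/def2-SVP in the gas phase that comes to 29.9 kcal/mol. Treating the low modes differently, I get a barrier in free energy (low modes after Grimme, 1 atm) above the separated molecules at ωB97M-V/def2-TZVP//B3LYP-D3(BJ)/def2-SVP in the gas phase that comes to 30.5 kcal/mol. Changing the standard state as well leaves a barrier in free energy (low modes after Grimme, 1 M) above the separated molecules at ωB97M-V/def2-TZVP//B3LYP-D3(BJ)/def2-SVP in the gas phase that comes to 28.6 kcal/mol.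

Second knob: from where is the count taken? The two partners form a complex ahead of the saddle point, and that complex is a zero of its own. Computed from there, the step has a barrier in electronic energy above the complex of the two partners at ωB97M-V/def2-TZVP//B3LYP-D3(BJ)/def2-SVP in the gas phase that comes to 17.5 kcal/mol. In free energy the same zero gives a barrier in free energy (low modes after Grimme, 1 M) above the complex of the two partners at ωB97M-V/def2-TZVP//B3LYP-D3(BJ)/def2-SVP in the gas phase that comes to 20.4 kcal/mol. How far apart do the two zeros lie on the geometry level itself? There, counted from the complex of the two partners the barrier in electronic energy at B3LYP-D3(BJ)/def2-SVP in the gas phase is 5.1 kcal/mol higher than counted from the separated molecules. Keep basis-set superposition in mind: with a double-zeta basis, partners that sit close use each other's basis functions, so the complex and the saddle point both come out a few kcal/mol too low relative to the separated molecules.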